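`C[C:9](C)=[N:4][C:3](=O)[NH:8]C`

What sits at the reacting atoms? C9 carries two methyl groups, C3 carries a carbonyl oxygen, and N8 carries a methyl group and a hydrogen, while N4 has no group besides its bonds to C9 and C3: `C[C:9](C)=[N:4][C:3](=O)[NH:8]C>>C[C:9](C)([N:4]=[C:3]=O)[NH:8]C`.

In this step, as in every member of its class, a carbon-nitrogen bond forms, a carbon-nitrogen bond breaks, a carbon-nitrogen single bond becomes a double bond and a carbon-nitrogen double bond becomes a single bond; the members are steps that start from one molecule, all from a public data set and recomputed here. The sorting looks at the changing bonds and at which of them share an atom, at nothing beyond in the molecule; the members hold up to 10 non-hydrogen atoms.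

What is the reactant? It is one open-chain molecule, a urea in which N4 is also an imine nitrogen. C3 is the carbonyl carbon and stands between N4 and N8, with a single bond to each. C9 is the imine carbon, joined to N4 by a double bond. N8 is the one nitrogen that bears a hydrogen.

Which bonds change? C9-N8 forms and N8-C3 breaks, which takes N8, with its methyl group and its hydrogen, from C3 to C9. C9-N4 drops to a single bond and N4-C3 rises to a double bond. At the saddle point the reacting atoms C9, N4, C3 and N8 form a ring of four atoms.

What is new in the product? It is an isomer of the reactant. C9 is a saturated carbon bearing two methyl groups, N4 and N8. C3 has double bonds to N4 and to oxygen, an isocyanate group.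

Electronic energies in the gas phase, barriers from the minimum at the reactant end of the path; both levels on geometries from B3LYP-D3(BJ)/def2-SVP.

This step's barrier is 45.0 kcal/mol at B3LYP-D3(BJ)/def2-SVP and 44.8 kcal/mol at ωB97M-V/def2-TZVP: it moves by -0.2 kcal/mol. That move has a median of -1.3 kcal/mol in its class (116 steps computed alike) and runs from -3.4 kcal/mol to +0.4 kcal/mol in eight of ten: this step lies inside that span. Here the allowance outweighs the class's median move, -1.3 kcal/mol; the barrier at ωB97M-V/def2-TZVP of a next step computed alike is estimated by its barrier at B3LYP-D3(BJ)/def2-SVP with the class's median added, give or take 2.1 kcal/mol: of the steps counted, eight of ten or more bear that out. With nothing added this step's barriers at B3LYP-D3(BJ)/def2-SVP and at ωB97M-V/def2-TZVP lie 0.2 kcal/mol apart; the class's median added gives a sum of 43.7 kcal/mol, 1.1 kcal/mol away: within the allowance; here the barrier at B3LYP-D3(BJ)/def2-SVP taken as it is lies nearer than the sum. The 116 steps counted include this step.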